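Let me read the drawing. The first molecule is `[H]/[N:5]=[NH+:7]\[C-:4](N)O`. Its C4 carries an amino group and a hydroxyl group and is bonded to N7. N7 is double-bonded to N5, and N5 carries one hydrogen. C4 has the formal negative charge, N7 the formal positive one. The second molecule is methane, `[CH4:6]`, and one of its hydrogens is H6.

Now the product, `[CH3:6][C:4](N)(O)[NH:7][NH2:5]`. C4 bears a methyl group there, and N5 has gained a hydrogen. I commit to the bond list. C4-C6 forms. N5-H6 forms. C6-H6 breaks. Methane is split across the two reacting ends in the same step.

The saddle point of this step and the minima on both sides were optimised at B3LYP-D3(BJ)/def2-SVP. Every other level is a single point on those structures. Two questions are open for me. How high is the barrier at each level? How large is the shift against the level of the geometry?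

I fix the convention. Unless something else is named, an energy here is an electronic energy at B3LYP-D3(BJ)/def2-SVP in the gas phase, and a barrier is counted from the separated molecules.

I start with the level of the geometry. The calculation gives a barrier of 27.1 kcal/mol in electronic energy above the separated molecules at B3LYP-D3(BJ)/def2-SVP in the gas phase.

Now I take away the dispersion term. That leaves a barrier of 31.5 kcal/mol in electronic energy above the separated molecules at B3LYP/def2-SVP//B3LYP-D3(BJ)/def2-SVP in the gas phase.

Next I change functional and basis set in one move. This single point yields a barrier of 29.9 kcal/mol in electronic energy above the separated molecules at M06-2X/def2-TZVP//B3LYP-D3(BJ)/def2-SVP in the gas phase.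

Now the shifts, in the same order. I take the dispersion term to begin with. At B3LYP-D3(BJ)/def2-SVP, in electronic energy, the D3(BJ) dispersion term lowers the barrier, counted from the separated molecules, by 4.4 kcal/mol.

One level remains. In electronic energy in the gas phase, the change from B3LYP-D3(BJ)/def2-SVP to M06-2X/def2-TZVP//B3LYP-D3(BJ)/def2-SVP raises the barrier, counted from the separated molecules, by 2.8 kcal/mol.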